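`COC(=O)c1cccc(-[n:7]2[n:6][c:1](C)[o:5][c:2]2=O)c1`

What comes apart in this ring, how high is the barrier, and what should I allow for on a next step of its class?

Let us start from the drawing: a methyl group sits on C1, an aryl group on N7 and a carbonyl oxygen on C2, as the reaction shows: `COC(=O)c1cccc(-[n:7]2[n:6][c:1](C)[o:5][c:2]2=O)c1>>COC(=O)c1cccc([N-:7][N+:6]#[C:1]C)c1.O=[C:2]=[O:5]`.

As drawn, from left to right, this step is a loss of carbon dioxide from a 1,3,4-oxadiazol-2(3H)-one to a nitrile imine.

Now take the reactant atom by atom. It has a five-membered ring made of N7, N6, C1, O5 and C2. N7 is the ring nitrogen that carries the aryl group, a benzene ring with a methyl ester group in the meta position. That ester group stands on the benzene ring and touches none of the labelled atoms. C1 lies between N6 and O5 and carries the methyl group. C2 lies between O5 and N7 and carries the carbonyl oxygen. N6 carries no substituent, and O5 is the ring oxygen.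

Two bonds of the ring break: C1-O5 and N7-C2. These two breaks divide the ring atoms into two fragments, O5 and C2 in one, and C1, N6 and N7 in the other. The fragment with C2 leaves as carbon dioxide: C2-O5 rises to a double bond, and C2 now bears two doubly bonded oxygens. The other fragment stays on the aryl group as an open chain: C1-N6 is drawn as a triple bond, C1 bears the methyl group, N6 has a formal positive charge, and N7 has a formal negative charge.

Barriers from the reactant at its lowest located minimum, in electronic energy, in the gas phase, on geometries optimised at B3LYP-D3(BJ)/def2-SVP.

+0.6 kcal/mol: by so much this step's barrier moves from M06-2X/def2-TZVP, 58.2 kcal/mol, to ωB97M-V/def2-TZVP, 58.8 kcal/mol.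

For that change the class's median is +0.7 kcal/mol over 54 steps computed alike; eight of ten lie between +0.5 kcal/mol and +1.4 kcal/mol; this step lies inside that span.

A next step of this class computed alike: its barrier at M06-2X/def2-TZVP plus the class's median, give or take 0.7 kcal/mol, is what to expect at ωB97M-V/def2-TZVP: it held in eight of ten or more of these steps.

For this step the sum is 58.9 kcal/mol and the barrier at ωB97M-V/def2-TZVP 58.8 kcal/mol: 0.1 kcal/mol apart, within the allowance; with nothing added the two barriers lie 0.6 kcal/mol apart; this step is one of the 54 steps counted.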